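As drawn, the reaction is `C([C@@H](N1CCC1=O)C(NC[C@H]1N=Cc2c1nc[n:4]c2)=O)CC.c1cc([CH2:3][Br:2])ccc1F>>[C@@H]1(CNC([C@H](N2C(=O)CC2)CCC)=O)c2c(C=N1)c[n+:4](cn2)[CH2:3]c1ccc(cc1)F.[Br-:2]`. In the fluorobenzyl bromide, C3 is a methylene carbon that bears Br2 and a benzene ring, with a fluorine on the ring carbon opposite the methylene group. The substrate holds a six-membered ring with two nitrogens, fused to a five-membered ring that contains a carbon-nitrogen double bond. The saturated carbon of the five-membered ring carries the side chain, an amide that ends in a four-membered ring with a carbonyl group. One of the two nitrogens of the six-membered ring is N4. Both atoms beside it are carbons bearing one hydrogen each, and in the substrate it carries no further substituent. The drawing shows a substitution of halide by a pyridine-type nitrogen. Between the two sides of the drawn reaction, N4-C3 forms and C3-Br2 breaks. Two lengths bracket these changes: C3-Br2 at 1.97 Å at the reactant end of the path, and N4-C3 at 1.50 Å at the end of the path. How long are the two bonds at the transition state? The computed structure has an N4-C3 distance of 1.92 Å and C3-Br2 at 2.63 Å at the saddle. Throughout, GFN2-xTB provided charges and Wiberg bond orders. How far has each bond changed there? The computation returns N4-C3 with a bond order of 0.39 at the saddle, beside C3-Br2 with a bond order of 0.40. The drawn products carry a formal positive charge on N4 and a formal negative charge on the bromide. Where does charge go between the two partners at this point? The substrate has given up charge at the transition state, and the fluorobenzyl bromide has taken up charge at the transition state. How high is this saddle point? The origin of the structures and energies is a neural network potential, OrbMol v2. Gas-phase electronic energy is meant, counted from the separated molecules, except where stated. The computation finds a 22.1 kcal/mol barrier. The path started from a single initial conformer. The potential approximates ωB97M-V with def2-TZVPD.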